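`CC(=O)[C:4]#[N+:3][N-:6]C.N#C[C:2]#[CH:7]`

C4-C7 and N6-C2 are the bonds to be made in `CC(=O)[C:4]#[N+:3][N-:6]C.N#C[C:2]#[CH:7]>>CC(=O)[c:4]1[n:3][n:6](C)[c:2](C#N)[cH:7]1`. The step drawn here, read from left to right, is a 1,3-dipolar cycloaddition of a nitrile imine to an alkyne.

What are the two molecules on the left? The nitrile imine `C[N-:6][N+:3]#[C:4]C(C)=O` is a chain of C4, N3 and N6, with a triple bond between C4 and N3, a formal positive charge on N3 and a formal negative charge on N6. An acetyl group stands on C4 and a methyl group on N6. The alkyne `[CH:7]#[C:2]C#N` has its triple bond between C7 and C2; C7 carries a hydrogen and C2 a cyano group.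

What stands on the right? The product `CC(=O)[c:4]1[cH:7][c:2](C#N)[n:6](C)[n:3]1` is one neutral molecule, a pyrazole with a five-membered ring. The ring runs C4, N3, N6, C2, C7 and back to C4, and neither nitrogen carries a formal charge.

Which ends meet? The acetyl-bearing C4 is joined to the hydrogen-bearing C7, and the methyl-bearing N6 to the cyano-bearing C2.

What is gone? The carbon-nitrogen triple bond of the nitrile imine and the carbon-carbon triple bond of the alkyne are gone, and the atoms they joined are ring neighbours in the product.

Electronic energies in the gas phase are used throughout; only the level of the energy changes: the geometries are those of B3LYP-D3(BJ)/def2-SVP; a reaction energy is the difference between the separate, relaxed molecules of the two sides.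

The reaction energy of this step is -113.7 kcal/mol at M06-2X/def2-TZVP, -117.7 kcal/mol at ωB97M-V/def2-TZVP: a shift of -4.0 kcal/mol.

In this class, with 384 steps counted, the same change of level shifts the reaction energy by -4.0 kcal/mol in the median, by -5.1 kcal/mol to -3.1 kcal/mol in eight of ten; among those counted, this step lies inside that span.

Given a further step of the class, take 4.0 kcal/mol off its reaction energy at M06-2X/def2-TZVP to estimate the one at ωB97M-V/def2-TZVP, with a margin of 1.1 kcal/mol (how far the span above reaches from its median); the margin is on the shift between the two levels alone, not on how accurate either level is.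

Worked on this step, -113.7 kcal/mol less 4.0 kcal/mol makes -117.7 kcal/mol: the value at ωB97M-V/def2-TZVP, to the tenth.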